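I read the reaction as drawn: `c1(C)ccc(CN[C:6](=[CH2:3])[c:8]2n(C)c3ccc(cc3c2/C=C2/C(=O)ON=C2C)F)cc1.C[CH:4]C>>[CH:4]([CH2:3][C:6](NCc1ccc(C)cc1)[c:8]1c(/C=C2\C(=NOC2=O)C)c2cc(ccc2n1C)F)(C)C`. C3 is a methylene carbon with two hydrogens, and it is double-bonded to C6. C6 bears an amine nitrogen, and that nitrogen carries a benzyl group with a methyl group on its ring. C6 is also bonded to C8, a ring carbon. C8 is bonded to a ring nitrogen that bears a methyl group. The ring carbon on the other side of C8 carries a side chain, which is joined by a double bond to a second ring. C4 is the radical carbon of the isopropyl radical, and two methyl groups sit on it. In the product C3-C4 is a new bond, C3-C6 falls to a single bond, and C6 carries the radical as drawn.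

As drawn, the step is an attack of a carbon radical at the methylene end of a vinyl arene.

How high is the barrier of this one saddle point? Which kind of energy do I quote? From which zero do I count? I take these in turn.

I fix the frame now: counting starts at the separated molecules, in gas-phase electronic energy, if nothing else is said. Both energies and geometries were computed with OrbMol v2, a neural network potential. My base number for the step is a barrier of 2.6 kcal/mol in electronic energy above the separated molecules. The path was traced from one starting conformer.

Now the kind of energy. I move from electronic energy to free energy. The treatment of low modes after Grimme places each vibration's entropy between that of a harmonic oscillator and that of a free rotor, the softer the vibration the closer to the rotor, while zero-point energy and enthalpy stay harmonic. I write down a barrier of 17.0 kcal/mol in free energy (298 K, 1 atm, low modes treated after Grimme) above the separated molecules. Free energy instead of electronic energy raises the barrier counted from the separate molecules by 14.4 kcal/mol.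

Now the zero. The two partners offer two places to count from. The electronic barrier is 2.8 kcal/mol higher from the partners' complex than from the separate molecules. I note a barrier of 5.4 kcal/mol in electronic energy above the partners' complex. Beside it I set a barrier of 8.1 kcal/mol in free energy above the complex of both partners.

One question remains: where does the step lead?

This step has a -35.3 kcal/mol reaction energy in electronic energy between the path's two minima (counted from the reactants' complex, not from the separated molecules). The potential approximates ωB97M-V/def2-TZVPD. A correction fitted to DFT on steps of this kind raised the energy of the separated reactants by four tenths of a kcal/mol.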